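On seeing `CC/[C:6](=[N:1]\C(F)F)[N:2](C)[C:4](C)=O>>CC/[C:6]([N:1](C(F)F)[C:4](C)=O)=[N:2]\C`, the forecaster pictured C4 bridging N2 and N1 in a cyclic arrangement that also holds C6. As drawn, the reactant has C6 carrying an ethyl group, a double bond to N1 and a single bond to N2. N1 bears the difluoromethyl group. N2 bears a methyl group and the acetyl group, whose carbonyl carbon is C4. In the product, N1 bears both the difluoromethyl group and the acetyl group, while N2 keeps its methyl group and is doubly bonded to C6. The ethyl group stays on C6 on both sides of the arrow, and C6 stays bonded to both nitrogens. C4-N1 forms and C4-N2 breaks in the same step, while N2-C6 rises to a double bond and C6-N1 drops to a single bond. The step drawn here, read from left to right, is a 1,3-shift of an acyl group between the two nitrogens of an amidine.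

The forecaster reasoned that such a cyclic arrangement would be costly to reach. It argued, mistakenly, that the lone pairs of both nitrogens would already be delocalized into the amidine and amide systems; only that of N2 is, as the lone pair of the imine nitrogen N1 lies outside the π system. The difluoromethyl group should withdraw electron density from N1 by induction. That should make N1 a poorer nucleophile toward the carbonyl carbon than a nitrogen with an alkyl group, and that should add to the barrier. The forecaster judged the product to be less stable than the reactant, because the acetyl group would end up on a deactivated nitrogen. An uphill step should place the transition state past the midpoint toward the product. The forming bond C4-N1 should then be somewhat shorter than the breaking bond C4-N2. Both should remain long partial bonds, because the carbonyl carbon would be bridging. The forecaster judged the cyclic geometry, the weakened nucleophile and the uphill step together, and it concluded that they would fix the free-energy barrier and make the transition state late.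

The calculation now takes up these points one at a time, and what follows is free energy (low modes after Grimme, 1 atm) at ωB97M-V/def2-TZVP on geometries from B3LYP-D3(BJ)/def2-SVP in the gas phase, with each barrier counted from the minimum at the reactant end of the path, wherever nothing else is named. The first question is the height of the climb from the reactant to the saddle point. The barrier in free energy (low modes after Grimme, 1 atm) above the minimum at the reactant end of the path in the gas phase, always with the saddle point and the minima on both sides as optimised at B3LYP-D3(BJ)/def2-SVP, comes to 26.1 kcal/mol at B3LYP-D3(BJ)/def2-SVP, 27.0 kcal/mol at B3LYP-D3(BJ)/6-31G(d), 24.6 kcal/mol at PBE0-D3(BJ)/def2-TZVP, 26.4 kcal/mol at ωB97X-D/def2-TZVP and 27.4 kcal/mol at ωB97M-V/def2-TZVP. The blind forecast of 30.0 kcal/mol for the barrier in free energy (low modes after Grimme, 1 atm) above the minimum at the reactant end of the path at ωB97M-V/def2-TZVP//B3LYP-D3(BJ)/def2-SVP in the gas phase proved 2.6 kcal/mol too high. The step as a whole comes with a reaction energy of 1.1 kcal/mol in free energy (low modes after Grimme, 1 atm) between the minima at the two ends of the path at ωB97M-V/def2-TZVP//B3LYP-D3(BJ)/def2-SVP in the gas phase.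

The second question is the geometry around the moving carbon, taken one bond at a time. The forming bond ends with a C4-N1 distance of 1.41 Å at the product end of the path, and the computed saddle point has a C4-N1 distance of 1.76 Å at the transition state. On this distance, the forecast of 1.80 Å for C4-N1 proved 0.04 Å too long, which counts as a hit. The breaking bond begins with a C4-N2 distance of 1.42 Å at the reactant end of the path, and the optimised structure has a C4-N2 distance of 1.71 Å at the transition state. The forecast of 1.88 Å for C4-N2 proved 0.17 Å too long. C4-N2 at the transition state, 1.71 Å, is shorter than C4-N1, 1.76 Å.

For the electronic side of the same structure, by bond order is meant the Wiberg bond order in the IAO basis, by charge the IAO charge, at B3LYP-D3(BJ)/def2-SVP. The charges come atom by atom, each from the reactant to the saddle point. At the acyl carbon the calculation sets 0.44 e on C4 at the reactant end of the path beside 0.45 e on C4 at the transition state. The nitrogen that receives the group has -0.39 e on N1 at the reactant end of the path and -0.32 e on N1 at the transition state. The nitrogen that gives the group up has -0.17 e on N2 at the reactant end of the path and -0.19 e on N2 at the transition state.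

The last question is how much of each bond has changed at the saddle point. The two bonds to the acyl carbon appear as C4-N1 with a bond order of 0.54 and C4-N2 with a bond order of 0.59. Within the amidine unit stand N2-C6 with a bond order of 1.52 and C6-N1 with a bond order of 1.29. Measured against the two ends of the path, C4-N1 has covered 49% of the way to its product bond order, and C4-N2 has covered 46% of the way to its product bond order. C4-N1 and C4-N2 are about equally far along at the transition state. The two forming and breaking bonds have made 47% of their change in bond order on average at the transition state. Regarding the place of the saddle point along the path, the blind forecast that the transition state would be late does not hold: the transition state is central.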